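Look at the two molecules as drawn before anything else. The first is `N[N:1]=[CH2:6]`: N1 carries an amino group and is doubly bonded to C6, a methylene end with nothing but hydrogens on it. The second is `N[CH:2]=[O:8]`: C2 is a carbonyl carbon, doubly bonded to O8, and it too carries an amino group. The product is `N[N:1]1[CH:2](N)[O:8][CH2:6]1`, a ring of four atoms made of N1, C2, O8 and C6.

Which bonds must change? N1-C2 forms and C6-O8 forms. Each of the two drawn double bonds, C6-N1 and C2-O8, drops to a single bond. At the transition state the reacting atoms form a ring of four atoms.

What would you expect from the drawing alone? A forecaster who saw only the structures reasoned that the amino group pushes electron density onto N1, so that N1 should be the nucleophile (a mistaken premise: in a hydrazone the amino group's pi donation goes mainly to the far atom, C6). It reasoned that C2 should be the electrophilic site, and that its own amino group would soften it. The forecaster expected N1 to attack C2 as the opening event, with O8 expected to swing onto C6 afterwards and close the ring. The forecaster pictured this as a path in two stages through one transition state, with no minimum expected in between. It thought that the transition state should lie midway between the complex and the ring. The forecaster reasoned that two pi bonds would be given up against the polar help of the amino groups, and guessed the barrier from that balance.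

Now walk the path with me. Two conventions come in here: the level is B3LYP-D3(BJ)/def2-SVP in the gas phase and the energies are given in electronic energy, unless something else is named; a barrier is counted from the complex of the two partners. Also, charges are IAO charges and bond orders are Wiberg bond orders in the IAO basis.

Where do the four ring atoms stand on the way up? Keep your eye on the two new contacts: 27% into the stretch of the path in which the bonds change, the electronic energy at B3LYP-D3(BJ)/def2-SVP in the gas phase stands at 49.4 kcal/mol above the complex of the two partners; N1-C2 is 2.34 Å long (bond order 0.05), C6-O8 is 1.79 Å long (0.30).

How high is the top? The calculation gives a 61.6 kcal/mol barrier in electronic energy above the complex of the two partners at B3LYP-D3(BJ)/def2-SVP in the gas phase. Recomputing the energy on the same geometry yields a 58.4 kcal/mol barrier in electronic energy above the complex of the two partners at ωB97M-V/def2-TZVP//B3LYP-D3(BJ)/def2-SVP in the gas phase. On the height, then, the blind forecast of 34.0 kcal/mol for the barrier in electronic energy above the complex of the two partners at B3LYP-D3(BJ)/def2-SVP in the gas phase came out 27.6 kcal/mol too low.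

And where on the path does that top lie? Here the transition state comes at 45% of the stretch of the path in which the bonds change. The blind forecast that the transition state would be central holds: judged by how far the bond changes have come, the transition state is central.

What do the two new bonds look like at that place? In the calculation, C6-O8 is further along than N1-C2 at the transition state. As to the sequence along the whole path, the blind forecast that N1-C2 would change before C6-O8 along the path has the numbers leaning against it: they put C6-O8 ahead, though not by enough on every measure for a firm call.

Does the path pause anywhere between the two closures? Regarding its shape, the forecast that the path would run in two stages does not hold: the path has a single stage.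

Finally, look at the ring at the far end of the stretch, where both new contacts can be read as bonds of the product: 100% into the stretch of the path in which the bonds change, the electronic energy at B3LYP-D3(BJ)/def2-SVP in the gas phase stands at 36.3 kcal/mol above the complex of the two partners; N1-C2 is 1.60 Å long (bond order 0.84), C6-O8 is 1.41 Å long (0.96).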